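Start with the groups you can read off the drawing, `C=[C:1]1O[C:7](O)=[CH:5][N:3]1N>>C=[C:1]1O[C:7]1(O)/[CH:5]=[N:3]/N`: C7 bears a hydroxyl group, N3 bears an amino group, C1 bears an exocyclic methylene group, and C5 bears one hydrogen. The steps of its class are taken from two public data sets and computed anew: those in which the same pattern of bonds between the same elements forms, breaks and changes in order.

What is the reactant? It is a five-membered ring made up of C1, the ring oxygen, C7, C5 and N3. The ring oxygen links C1 to C7, and N3 links C1 to C5. C7 and C5 share the one double bond inside the ring, so the hydroxyl group stands on a doubly bonded carbon, as in an enol. The other double bond lies outside the ring, between C1 and its methylene carbon. N3 has three neighbours: C1, C5 and the amino nitrogen. Neither side of the reaction carries a formal charge.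

Which bonds change? One forms, one breaks, and two change in order. N3-C1 breaks, and the five-membered ring opens. C7-C1 forms, and a three-membered ring closes, made up of C1, C7 and the oxygen that already links them. C1 keeps its methylene group. C7-C5 drops to a single bond, so C7 now has four single bonds: to the ring oxygen, the hydroxyl group, C1 and C5. N3-C5 rises to a double bond, and you now have an open chain on C7, in which C5 keeps its hydrogen. N3 now has two neighbours, C5 and the amino nitrogen. And at the saddle point? There the reacting atoms C1, N3, C5 and C7 form a ring of four atoms.

Geometries from B3LYP-D3(BJ)/def2-SVP; on them electronic energies in the gas phase, barriers from the minimum at the reactant end of the path. 76.8 kcal/mol at M06-2X/def2-TZVP, 75.8 kcal/mol at ωB97M-V/def2-TZVP: this step's barrier moves by -1.0 kcal/mol between the two. That move has a median of -1.6 kcal/mol in its class (196 steps computed alike) and runs from -2.2 kcal/mol to 0.0 kcal/mol in eight of ten: this step lies inside that span. The barrier at M06-2X/def2-TZVP with the class's median added came within 1.6 kcal/mol of the barrier at ωB97M-V/def2-TZVP in eight of ten or more of these steps: allow for as much on a next step of the class. On this step itself 76.8 kcal/mol with the median added gives 75.2 kcal/mol, 0.6 kcal/mol from the 75.8 kcal/mol at ωB97M-V/def2-TZVP: within that allowance; with nothing added the two barriers lie 1.0 kcal/mol apart; this step is itself among the 196 steps counted.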